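`N#C[C:4]#[N+:5][O-:3].O=C1CCC[CH:9]=[C:6]1Cl`

The ring in which the bonds change has five atoms: C4, N5 and O3 from one molecule, C6 and C9 from the other. The three-atom unit belongs to the nitrile oxide `N#C[C:4]#[N+:5][O-:3]`. A cyano group sits on C4, a triple bond joins C4 to N5, and O3 is attached to N5. As drawn, N5 carries a formal positive charge and O3 a formal negative charge, and the molecule as a whole is neutral. The other molecule is the cyclic enone `O=C1CCC[CH:9]=[C:6]1Cl`. Its carbon ring has six atoms: a ketone carbonyl carbon, three methylene groups in a row and the two carbons of an alkene. That double bond joins C6 and C9. C6 carries a chlorine atom and stands next to the carbonyl carbon; C9 carries one hydrogen atom and stands next to a methylene group.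

In the reaction two bonds form, C4-C6 and O3-C9, and they close the new ring. C4-N5 drops to a double bond, and C6-C9 drops to a single bond. No bond breaks as drawn. The product `N#C[C:4]1=[N:5][O:3][C@H:9]2CCCC(=O)[C@@:6]12Cl` holds two fused rings, one of five atoms and one of six, which share a single edge. That shared edge is the bond between C6 and C9. The new ring runs from C4 to N5, on to O3, then to C9 and C6, and back to C4. N5 and O3 carry no formal charge in the drawn product. The cyano group stays on C4, which is now a ring carbon. The chlorine atom stays on C6, which bears no hydrogen and has four neighbours: the chlorine atom, the carbonyl carbon, C4 and C9. C9 keeps its hydrogen atom and its methylene neighbour and is now attached to O3. The ketone carbonyl and the three methylene groups stay as they were, and the carbonyl carbon remains next to C6.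

A card of this reaction's class is counted over 51 reactions that we have computed ourselves, each with a path that joins its two ends; each is, as drawn, a 1,3-dipolar cycloaddition of a nitrile oxide to an alkene; all of them pair a nitrile oxide with a cyclic enone, and vary in the group on the nitrile oxide's carbon and in the group on the double-bond carbon beside the carbonyl carbon of the cyclohexenone. Energies are electronic energies at ωB97M-V/def2-TZVP//B3LYP-D3(BJ)/def2-SVP in the gas phase; a barrier counts from the separated molecules. Eight of ten barriers of the card lie between 8.6 kcal/mol and 14.5 kcal/mol; the median is 12.2 kcal/mol. Tried on its own members, each left out in turn, the median of the others misses the calculated barrier by 2.0 kcal/mol on the mean; 57% of these estimates lie within two kcal/mol. Left out in its turn, this reaction is given 12.1 kcal/mol. The calculation gives a barrier of 14.1 kcal/mol. Among the card's barriers this one lies inside the span that holds eight of ten. At 2.0 kcal/mol too low, the estimate's miss is about as large as the card's mean error of 2.0 kcal/mol. At the saddle point, for C4-C6 the card's middle eight tenths run from 2.12 Å to 2.28 Å, the card's estimate is 2.21 Å, the calculated length 2.22 Å; for O3-C9 the card's middle eight tenths run from 2.20 Å to 2.56 Å, the card's estimate is 2.33 Å, the calculated length 2.23 Å. As judged by how far its bonds have changed, the saddle point is early.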